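`Oc1ccc(/[C:10]([CH:9]=[CH2:2])=[CH:4]/[CH:7]=[CH:8]\[CH3:3])cc1>>Oc1ccc([C:10](=[CH:9]/[CH3:2])/[CH:4]=[CH:7]\[CH:8]=[CH2:3])cc1`

`CCOC(=O)/[C:10]([CH:9]=[CH2:2])=[CH:4]/[CH:7]=[CH:8]\[CH3:3]>>CCOC(=O)[C:10](=[CH:9]/[CH3:2])/[CH:4]=[CH:7]\[CH:8]=[CH2:3]`

Read from left to right, both reactions drawn here are of one class: each is a [1,7]-sigmatropic hydrogen shift.

The two reactants differ in one group, the substituent on C10: the 4-hydroxyphenyl member carries a 4-hydroxyphenyl ring there, and the ethoxycarbonyl member carries an ethyl ester group, bound through its carbonyl carbon. The rest of each molecule is the same open chain of seven carbons, read in the order C2, C9, C10, C4, C7, C8, C3. C2 is a terminal methylene carbon, C3 is the carbon of a terminal methyl group, and double bonds join C2 to C9, C10 to C4 and C7 to C8, making each reactant a conjugated triene. In both members the H3-C3 bond breaks and the H3-C2 bond forms: H3 passes from one end of the chain to the other. In the same step C9-C2, C4-C10 and C8-C7 drop to single bonds, while C10-C9, C7-C4 and C3-C8 rise to double bonds. The changed group stands on neither of the carbons that exchange H3 and on no atom next to them: C9 lies between C10 and C2, and C4, C7 and C8 lie between C10 and C3. Each product is again a conjugated triene, with C2 as a methyl carbon, C3 as a terminal methylene carbon and the group still on C10.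

The numbers compared are electronic energies at B3LYP-D3(BJ)/def2-SVP; either member's barrier starts from the reactant at its lowest located minimum; gaps of 1.0 kcal/mol or less are left uncalled; the energies in both media rest on the geometries optimised in the gas phase.

The barriers in the gas phase are 21.8 kcal/mol for the 4-hydroxyphenyl member and 20.7 kcal/mol for the ethoxycarbonyl member: the two lie 1.1 kcal/mol apart, and the ethoxycarbonyl member has the lower barrier.

The 4-hydroxyphenyl member's barrier stands at 22.0 kcal/mol and the ethoxycarbonyl member's at 20.9 kcal/mol in a conductor-like polarizable continuum model of toluene; the gap is 1.1 kcal/mol, and the lower barrier is the ethoxycarbonyl member's.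

Set against the gas phase, the conductor-like model of toluene moves the 4-hydroxyphenyl member's barrier by +0.2 kcal/mol and the ethoxycarbonyl member's by +0.2 kcal/mol; the gap, the ethoxycarbonyl member's barrier less the 4-hydroxyphenyl member's, stays at -1.1 kcal/mol: unchanged to the tenth.

For the 164 pairs counted in this class, which 66 reactions make up, 0.3 kcal/mol is the median size of a barrier's move and 0.1 kcal/mol that of a gap's; eight of ten gaps move by 0.3 kcal/mol or less; 102 of the pairs have a gap that is called in the gas phase: in the conductor-like model of toluene the order is kept in 98 of these, turned round in none and too close to call in 4; this pair is among those counted.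

Turning to a further pair of the class, the gap in the gas phase stands for the gap in the conductor-like model of toluene, give or take 0.3 kcal/mol in eight cases of ten; against a gap's 0.1 kcal/mol, a barrier's own median move is 0.3 kcal/mol: twice as much or more; these numbers are on the change of medium alone, not on how true the continuum model is.

This pair's own move of the gap, 0.0 kcal/mol, lies within the 0.3 kcal/mol that covers eight cases of ten; the ethoxycarbonyl member has the lower barrier in the gas phase and in the conductor-like model of toluene alike: the order holds.

How often such an estimate holds was counted on some computed cases of the class; for further cases it may hold less often.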